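Question: in `[H]/[N:2]=[CH:4]/[O:6][CH2:1]C(N)=O>>NC(=O)[CH2:1][NH:2][CH:4]=[O:6]`, C1-N2 has to be made and C1-O6 has to be broken; which atoms take part in this step, and what is its barrier? The class of this step gathers steps that start from one molecule, drawn from two public data sets and recomputed alike, in each of which, as here, a carbon-nitrogen bond forms, a carbon-oxygen bond breaks, a carbon-oxygen single bond becomes a double bond and a carbon-nitrogen double bond becomes a single bond. The sorting looks at the changing bonds and at which of them share an atom, at nothing beyond in the molecule; the members hold up to 9 non-hydrogen atoms.

The reactant is one open-chain molecule, an imidate. Its methylene carbon C1 carries two hydrogens and the carbon of a primary amide group, and it is joined through O6 to C4. C4 carries one hydrogen and stands in a double bond to N2, and N2 carries one hydrogen. The reacting atoms make up the chain from N2 through C4 and O6 to C1, and the two ends of that chain, N2 and C1, are the atoms of the new bond. At the saddle point C1, N2, C4 and O6 form a ring of four atoms. In the same step O6-C4 rises to a double bond and C4-N2 drops to a single bond. The product is a formamide: N2 now bears C1, C4 and one hydrogen, C4 bears one hydrogen and the carbonyl oxygen O6, and C1 bears N2, two hydrogens and the amide carbon.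

Both barriers are electronic energies in the gas phase, counted from the minimum at the reactant end of the path, on geometries from B3LYP-D3(BJ)/def2-SVP. The barrier of this step: 60.3 kcal/mol at M06-2X/def2-TZVP; 55.5 kcal/mol at ωB97M-V/def2-TZVP; the move, -4.8 kcal/mol. Over 50 steps of the class, computed alike, that change has a median of -2.9 kcal/mol; its middle eight tenths run from -4.6 kcal/mol to -2.2 kcal/mol: this step lies under the lower end of that span. For a next step of this class computed alike, add the class's median to its barrier at M06-2X/def2-TZVP and allow 1.7 kcal/mol either way for the barrier at ωB97M-V/def2-TZVP: the sum lay that near in eight of ten or more of the steps counted. This step itself: 60.3 kcal/mol at M06-2X/def2-TZVP against 55.5 kcal/mol at ωB97M-V/def2-TZVP, 4.8 kcal/mol apart; with the median added 57.4 kcal/mol, 1.9 kcal/mol apart: outside the allowance. This step is one of the 50 steps counted.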